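Student: For the step `CC/[C:7]([CH2:6]C)=[O+:4]/[O-:9]>>CC/[C:7](=[CH:6]\C)[O:4][OH:9]`, how high is the barrier, and how much does that number differ from one level of theory to another?

Tutor: Start with the bonds that have to change: H6-O9 forms and H6-C6 breaks. H6 is bonded to C6, the methylene carbon of one of the two ethyl groups on C7, and in the product it is bonded to O9, the oxygen that carries the negative formal charge in the reactant. In the drawn product, C6-C7 rises to a double bond and C7-O4 drops to a single bond, and both formal charges are gone.

As drawn, from left to right, this step is a 1,4-shift of a hydrogen from the syn alkyl group of a carbonyl oxide to its end oxygen.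

The saddle point and the minima on both sides were optimised at B3LYP-D3(BJ)/def2-SVP in gas phase, and each other level in this answer is a single point on those geometries. Two things are open. How high does the saddle point stand above the reactant, and where does the product lie? What does each other level give for these same structures?

Energies are given in electronic energy at B3LYP-D3(BJ)/def2-SVP in the gas phase, unless something else is named, and a barrier is counted from the reactant at its lowest located minimum. For the saddle point, the calculation finds a 15.8 kcal/mol barrier in electronic energy above the reactant at its lowest located minimum at B3LYP-D3(BJ)/def2-SVP in the gas phase. For the step from one side to the other, it yields a reaction energy of -15.5 kcal/mol in electronic energy between the separate, relaxed molecules of the two sides at B3LYP-D3(BJ)/def2-SVP in the gas phase.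

Three of the other levels share one basis set, and they come one functional after another. What does B3LYP/6-31G(d) give? Here the step has an 18.4 kcal/mol barrier in electronic energy above the reactant at its lowest located minimum at B3LYP/6-31G(d)//B3LYP-D3(BJ)/def2-SVP in the gas phase and a reaction energy of -12.3 kcal/mol in electronic energy between the separate, relaxed molecules of the two sides at B3LYP/6-31G(d)//B3LYP-D3(BJ)/def2-SVP in the gas phase. In electronic energy in the gas phase, the change from B3LYP-D3(BJ)/def2-SVP to B3LYP/6-31G(d)//B3LYP-D3(BJ)/def2-SVP raises the barrier, counted from the reactant at its lowest located minimum, by 2.6 kcal/mol.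

What does B3LYP-D3(BJ)/6-31G(d) give, with the basis set unchanged? The step carries an 18.2 kcal/mol barrier in electronic energy above the reactant at its lowest located minimum at B3LYP-D3(BJ)/6-31G(d)//B3LYP-D3(BJ)/def2-SVP in the gas phase and a reaction energy of -12.1 kcal/mol in electronic energy between the separate, relaxed molecules of the two sides at B3LYP-D3(BJ)/6-31G(d)//B3LYP-D3(BJ)/def2-SVP in the gas phase. In electronic energy in the gas phase, the change from B3LYP-D3(BJ)/def2-SVP to B3LYP-D3(BJ)/6-31G(d)//B3LYP-D3(BJ)/def2-SVP raises the barrier, counted from the reactant at its lowest located minimum, by 2.4 kcal/mol.

The third level on that basis set is M06-2X/6-31G(d). It assigns the step an 18.2 kcal/mol barrier in electronic energy above the reactant at its lowest located minimum at M06-2X/6-31G(d)//B3LYP-D3(BJ)/def2-SVP in the gas phase and a reaction energy of -16.6 kcal/mol in electronic energy between the separate, relaxed molecules of the two sides at M06-2X/6-31G(d)//B3LYP-D3(BJ)/def2-SVP in the gas phase. In electronic energy in the gas phase, the change from B3LYP-D3(BJ)/def2-SVP to M06-2X/6-31G(d)//B3LYP-D3(BJ)/def2-SVP raises the barrier, counted from the reactant at its lowest located minimum, by 2.4 kcal/mol.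

Now the basis set changes. What does B3LYP-D3(BJ)/def2-TZVP give, with the functional of the geometries kept? The step shows a 17.2 kcal/mol barrier in electronic energy above the reactant at its lowest located minimum at B3LYP-D3(BJ)/def2-TZVP//B3LYP-D3(BJ)/def2-SVP in the gas phase and a reaction energy of -14.8 kcal/mol in electronic energy between the separate, relaxed molecules of the two sides at B3LYP-D3(BJ)/def2-TZVP//B3LYP-D3(BJ)/def2-SVP in the gas phase. In electronic energy in the gas phase, the change from B3LYP-D3(BJ)/def2-SVP to B3LYP-D3(BJ)/def2-TZVP//B3LYP-D3(BJ)/def2-SVP raises the barrier, counted from the reactant at its lowest located minimum, by 1.4 kcal/mol.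

What does ωB97X-D/6-311+G(d,p) give, with functional and basis set both changed? For this step, the calculation reports an 18.0 kcal/mol barrier in electronic energy above the reactant at its lowest located minimum at ωB97X-D/6-311+G(d,p)//B3LYP-D3(BJ)/def2-SVP in the gas phase and a reaction energy of -15.1 kcal/mol in electronic energy between the separate, relaxed molecules of the two sides at ωB97X-D/6-311+G(d,p)//B3LYP-D3(BJ)/def2-SVP in the gas phase. In electronic energy in the gas phase, the change from B3LYP-D3(BJ)/def2-SVP to ωB97X-D/6-311+G(d,p)//B3LYP-D3(BJ)/def2-SVP raises the barrier, counted from the reactant at its lowest located minimum, by 2.2 kcal/mol.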